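Two computed cases are set side by side in this discussion: `O=[CH:3][CH:12](C[C:10](O)=[O:9])[OH:2]>>O=[CH:3][C:10](O)(C[CH:12]=[O:2])[OH:9]` is the first reaction and `[H]/N=[CH:4]/[N:14](C)O[CH:1]=[CH2:6]>>[H]/N=[CH:4]/[CH2:6][CH:1]1O[N:14]1C` is the second reaction. Each is drawn with labels on the atoms that take part, and those labels carry the account below.

The first reaction begins from a chain of four carbons. One end is an aldehyde, and C3 is its formyl carbon. The other end is a carboxylic acid: C10 is the carboxyl carbon, O9 is its doubly bonded oxygen, and an unlabelled hydroxyl group completes it. Between the two ends lie C12, which bears the hydroxyl group O2-H2, and an unlabelled methylene carbon that links C12 to C10. Reading the two sides against each other, the formyl group changes its seat. C3-C12 breaks and C10-C3 forms, which takes the formyl carbon from C12 across to C10. The formyl group keeps its own oxygen and its own hydrogen throughout. In the same step, O2-H2 breaks and O9-H2 forms: H2 passes from the oxygen on C12 to the oxygen on C10. Two further bonds change their order: C12-O2 rises to a double bond and C10-O9 drops to a single bond. The reacting atoms C3, C10, O9, H2, O2 and C12 form a ring of six atoms at the transition state. The end of the drawing holds two things absent at the start: a new aldehyde at C12 and, at C10, a carbon that bears two hydroxyl groups beside the formyl group and the methylene carbon. The carboxylic acid is gone. The hydrogens of the reactant sit on C3, C12, the methylene carbon and the hydroxyl groups, and among their bonds O2-H2 alone changes.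

The level is ωB97M-V/def2-TZVP on geometries from B3LYP-D3(BJ)/def2-SVP in the gas phase throughout; each barrier is counted from the minimum at the reactant end of the path. Zero-point and thermal terms come from a frequency calculation at B3LYP-D3(BJ)/def2-SVP, at 298.15 K. The barrier of the first reaction, kind by kind, in kcal/mol: 74.5 (electronic energy), 70.7 (with zero-point energy), 70.4 (enthalpy), 71.7 (free energy, harmonic, 1 atm), 71.2 (free energy, low modes after Grimme, 1 M).

The second reaction begins from a chain of a different make. C4 carries a hydrogen and a double bond to an unlabelled imine nitrogen, which bears a hydrogen of its own, and C4 is bonded to N14. N14 bears a methyl group and an oxygen. That oxygen is bonded to C1, the inner carbon of a vinyl group whose outer end is C6. Across the arrow, N14-C4 breaks and C4-C6 forms: the imine carbon leaves N14 and settles on C6. N14-C1 forms, and C1-C6 drops to a single bond. At the transition state the reacting atoms C4, N14, C1 and C6 form a ring of four atoms. In the product, C1, the oxygen and N14 make up a three-membered ring, the methyl group remains on N14, and C6 is a methylene carbon that links C1 to C4. The vinyl group is gone, and the imine remains at C4 with a new neighbour. The hydrogens sit on the methyl group, the imine nitrogen, C4, C1 and C6, and each stays in place from start to end.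

The second reaction's barrier in kcal/mol: electronic energy 76.3; with zero-point energy 74.4; enthalpy 73.6; free energy (harmonic, 1 atm) 76.1; free energy (low modes after Grimme, 1 M) 75.6. Moving the standard state from 1 atm to 1 M leaves both free-energy barriers as they are: in each reaction one species goes in and one saddle point comes out. Apart from the standard state, the last step moves the first reaction's barrier by -0.5 and the second's by -0.5 kcal/mol: the low modes' treatment after Grimme.

Returning to the drawings, each reaction carries a carbon with a double bond to a heteroatom away from one neighbour and onto another: the formyl carbon in the first reaction, the imine carbon in the second reaction. In each, the atom that receives that carbon starts in a double bond that ends single. The contrasts are plain too. The first reaction holds carbon, oxygen and hydrogen alone, and the second holds nitrogen besides. The first drawing has no ring on either side, and the second ends in a three-membered ring. Two bonds form and two break in the first reaction, while two form and one breaks in the second reaction. The drawings leave all of these contrasts standing, and nothing here singles out any one of them. One drawing carries a hydrogen from oxygen to oxygen, and the other shifts heavy atoms alone: one or more of the bonds that form or break in the first reaction end at a hydrogen atom, in the second reaction none does; both start from one molecule and end as one; the two are paired because their electronic barriers lie within 5.0 kcal/mol, their heavy atoms within three, they share no molecule and are not of one class.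

The second reaction's barrier is the higher in both: by 1.8 kcal/mol in electronic energy and by 4.4 kcal/mol in free energy (low modes after Grimme, 1 M), a gap wider by 2.6 kcal/mol. Step by step, the first reaction's barrier less the second's changes by -1.9 with zero-point energy, by +0.5 on the way to enthalpy, by -1.2 on the way to free energy and by 0.0 kcal/mol in the last step; a plus raises the first reaction's barrier against the second's. The largest of the four parts is that of zero-point energy; among pairs of this kind (a hydrogen at the changing bonds in one reaction alone; both from one molecule to one) chosen as this one is, computed alike, in which one step leads at all, it is that step in 74 of every 100. Zero-point energy shifts the first reaction's barrier by -3.8 and the second reaction's by -1.9 kcal/mol; the lower of the two steps is the first reaction's.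

The O2-H2 bond that breaks sits in the hydroxyl group on C12, the carbon bonded to the formyl carbon C3 at the start of the drawing. Before anything changes the first reaction has six bonds to hydrogen as drawn, the second eight. Above 2,500 cm-1 the first reaction has six modes in the reactant and five at the saddle point, the second eight and eight; in both the first count equals the number of bonds to hydrogen atoms; in the first reaction one bond to hydrogen breaks, O2-H2, and one such mode is missing at the saddle point; in the second reaction none breaks and none is missing. The first reaction's zero-point step has -5.6 from the modes above 2,500 cm-1 and +1.8 kcal/mol from all other modes together, the second's -0.3 and -1.6 kcal/mol: the part of the modes above 2,500 cm-1 is the lower in the first reaction. The zero-point step is the lower where a hydrogen is among the atoms whose bonds form or break, as in 79 of 100 pairs of this kind; here every pair of the kind is counted, whichever step leads, and only the two zero-point steps are compared. Stretches of bonds to hydrogen make up the modes above 2,500 cm-1; the first reaction's saddle point has one such stretch fewer than the reactant, that of the bond to hydrogen that breaks, and that stretch's zero-point energy comes off the barrier; of the gap of 5.3 kcal/mol that the modes above 2,500 cm-1 put between the two zero-point steps, all other modes together close 3.4 kcal/mol again.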